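How high is the barrier of this one step? I write the reaction down and read it: `C(=O)(Nc1c(cccc1C)C)/N=N/c1c2cc(ccc2[nH][c:6]1[O-:7])C.[CH3:8][Cl:3]>>c12c([c:6]([nH]c2ccc(C)c1)[O:7][CH3:8])/N=N/C(Nc1c(cccc1C)C)=O.[Cl-:3]`. The step is an SN2 attack on an alkyl halide by an aryloxide.

I take the left side. The substrate is an anion with two fused rings: a five-membered ring holding a nitrogen that bears hydrogen, and a six-membered ring with a methyl group. C6 belongs to the five-membered ring. It is bonded to that nitrogen and to O7, and O7 carries the formal negative charge. The ring carbon next to C6 bears a chain: a nitrogen-nitrogen double bond, a carbonyl group, an amide nitrogen, and an aryl ring with two methyl groups. In the chloromethane, C8 bears three hydrogens and Cl3.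

Now the bonds. O7-C8 forms. C8-Cl3 breaks. The formal negative charge stands on O7 on the left and on Cl3 on the right.

I need a reference for the breaking bond. The chloromethane has C8-Cl3 at 1.80 Å at the path's start. The forming bond needs one too. The product has O7-C8 at 1.45 Å at the product end of the path.

How long are these two bonds at the saddle point? For the pair, I get lengths of 1.89 Å for O7-C8 and 2.34 Å for C8-Cl3 in the transition structure.

Lengths alone leave me with one open matter: how far has each bond changed? For what follows, Wiberg bond orders and charges are from GFN2-xTB. I read O7-C8 with a bond order of 0.44 in the transition structure, beside C8-Cl3 with a bond order of 0.43. O7 has a bond to the ring as well, and I check it: C6-O7 with a bond order of 1.37.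

Which partner gives charge? The substrate has given up charge at the saddle point. The chloromethane has taken up charge at the saddle point.

Now the height. One convention: counting starts at the complex of the two partners, with gas-phase electronic energy, where nothing else is named. Behind the structures and energies stands OrbMol v2, which is a neural network potential. This step carries a 23.1 kcal/mol barrier. The path was traced from a single starting conformer. The potential imitates ωB97M-V in def2-TZVPD.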